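The forecaster could see the two drawn structures, the list of bonds that change, and the method to be used. It could see no energy, no distance and no bond order from the calculation. The reaction as drawn is `[CH2:3]=[NH+:5][CH2-:6].N[C:1](N)=[CH2:2]>>N[C:1]1(N)[CH2:2][CH2:3][NH:5][CH2:6]1`. To fix the names, partner A is `[CH2:3]=[NH+:5][CH2-:6]`, which bears C3, N5 and C6, and partner B is `[CH2:2]=[C:1](N)N`, which bears C1 and C2. In partner A the nitrogen N5 carries the formal positive charge and C6 the formal negative one, and each of its two carbon ends is a methylene group. In partner B the carbon C1 bears both amino groups, and C2 is a plain methylene end. Two new bonds are needed to reach the product: C1-C6 forms and C2-C3 forms. With N5 as the fifth member, a ring of five atoms closes.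

From these structures the forecaster reasoned toward four things. The forecaster judged the three-atom partner to be very reactive, and it expected such a species to add to almost any alkene with ease. It reasoned that two new single bonds are bought with two pi bonds, so the step should release plenty of energy. For both of these reasons the forecaster expected the transition state to be early. The forecaster thought that the two amino groups push electron density onto C2, so that C2 would be the nucleophilic end of the alkene. It expected the contact at this end to be the tighter of the two at the saddle point. The carbon with the two amino groups was thought to be reluctant to pyramidalize, so the forecaster expected the contact there to stay long. The forecaster also argued that the amino groups should push up the filled frontier level of the alkene, and that this would pull the barrier down.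

Now to the calculation, starting with geometry. It finds a transition state with a single imaginary frequency of 384i cm-1, and the two contacts come out as 2.38 Å for C1-C6 and 2.50 Å for C2-C3 at the transition state. For the end point of each contact, the calculation gives a C1-C6 distance of 1.55 Å at the product end of the path and a C2-C3 distance of 1.56 Å.

How far has the bonding gone at the saddle point? A word on terms: by bond order is meant the Wiberg bond order in the IAO basis, by charge the IAO charge, at B3LYP-D3(BJ)/def2-SVP. By that yardstick, the bond order of C1-C6 at the transition state, 0.26, and that of C2-C3, 0.26, are about the same. In the calculation, on average the two forming bonds stand at 27% of their change in bond order at the transition state. The old double bond of the alkene is still recognisable, with a C1-C2 bond order of 1.57. As for electron flow between the two molecules, partner A has given up 0.10 e of charge at the transition state.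

Next the frontier levels, on which part of the forecast leaned. In the calculation, the gap from the HOMO of partner B to the LUMO of partner A at B3LYP-D3(BJ)/def2-SVP, 5.3 eV, is smaller than the gap from the HOMO of partner A to the LUMO of partner B at B3LYP-D3(BJ)/def2-SVP, 5.7 eV.

Then the energies. The convention comes once: what follows is electronic energy at ωB97M-V/def2-TZVP on geometries from B3LYP-D3(BJ)/def2-SVP in the gas phase wherever nothing else is named, with each barrier counted from the complex of the two partners. The calculation gives a 20.0 kcal/mol barrier in electronic energy above the complex of the two partners at ωB97M-V/def2-TZVP//B3LYP-D3(BJ)/def2-SVP in the gas phase. For the whole step it gives a reaction energy of -55.9 kcal/mol in electronic energy between the minima at the two ends of the path at ωB97M-V/def2-TZVP//B3LYP-D3(BJ)/def2-SVP in the gas phase. The climb can also be split into what it costs to bend each molecule into shape and what the two get back from each other: the 7.6 kcal/mol of electronic energy to distort partner A, the 14.3 kcal/mol of electronic energy to distort partner B and the electronic interaction energy of -12.7 kcal/mol between them add up to the barrier of 9.2 kcal/mol in electronic energy above the separated molecules at B3LYP-D3(BJ)/def2-SVP in the gas phase.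

That leaves the verdicts, item by item. On the position of the transition state: the blind forecast that the transition state would be early holds: this is an early transition state. On the contact at the carbon with the two amino groups: the blind forecast of 2.65 Å for C1-C6 at the transition state came out 0.27 Å too long. On the contact at the methylene end of the alkene: the forecast of 2.15 Å for C2-C3 came out 0.35 Å too short. On the height of the climb: the blind forecast of 9.0 kcal/mol for the barrier in electronic energy above the complex of the two partners at ωB97M-V/def2-TZVP//B3LYP-D3(BJ)/def2-SVP in the gas phase came out 11.0 kcal/mol too low.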